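Which bonds does the step `CC(=O)OC[C:11]1=[CH:5][CH:7]=[C:2](C)[CH2:10][CH2:9]1.[CH:6]#[CH:12]>>CC(=O)OC[c:11]1[cH:5][cH:7][c:2](C)[cH:10][cH:9]1.[CH2:6]=[CH2:12]` make and break, what sits at the reacting atoms, and what does the calculation give for it?

H10-C6 and H9-C12 have to be made, and H10-C10 and C9-H9 have to be broken. As drawn, from left to right, this step is a transfer of two hydrogens from a cyclohexadiene to an alkyne, drawn as one step.

The cyclohexadiene `CC(=O)OC[C:11]1=[CH:5][CH:7]=[C:2](C)[CH2:10][CH2:9]1` has a six-membered ring of carbon atoms. Its ring is drawn with two double bonds, C11-C5 and C7-C2, joined through the single bond C5-C7. C11 bears an acetoxymethyl group and C2 bears a methyl group; these two carbons are linked through C5 and C7 on one side and through C9 and C10 on the other. C10 and C9 are bonded to each other and carry two hydrogens each, among them H10 on C10 and H9 on C9. C10 is the neighbour of C2, and C9 is the neighbour of C11. The alkyne `[CH:6]#[CH:12]` is acetylene, with one hydrogen on each of C6 and C12 and a triple bond between them. On the product side, `CC(=O)OC[c:11]1[cH:5][cH:7][c:2](C)[cH:10][cH:9]1` is methylbenzyl acetate, whose ring is a benzene ring with one hydrogen each on C10 and C9. The other product, `[CH2:6]=[CH2:12]`, is ethylene: C6-C12 is a double bond, with the former H10 on C6 and the former H9 on C12.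

The geometries come from B3LYP-D3(BJ)/def2-SVP and stay the same at both levels; electronic energies in the gas phase are used throughout; each reaction energy is taken between the separate, relaxed molecules of the two sides. The reaction energy of this step is -47.5 kcal/mol at M06-2X/def2-TZVP, -47.8 kcal/mol at ωB97M-V/def2-TZVP: the reaction energy shifts by -0.3 kcal/mol. In this class, with 46 steps counted, the median shift is -0.8 kcal/mol and eight of ten fall between -1.2 kcal/mol and -0.2 kcal/mol; this step, one of those counted, lies inside that span. For a further step of this class, take 0.8 kcal/mol off the value at M06-2X/def2-TZVP, and the result estimates that step's reaction energy at ωB97M-V/def2-TZVP; 0.6 kcal/mol is the margin (how far that span reaches from its median); it is the shift's spread that the margin measures: how near either level comes to the true value is another matter; the margin, 0.6 kcal/mol, is more than half of the median's 0.8 kcal/mol: the rule tells which way the reaction energy shifts rather than by how much. On this step: -47.5 kcal/mol less 0.8 kcal/mol gives -48.3 kcal/mol; the value computed at ωB97M-V/def2-TZVP is -47.8 kcal/mol; the two values lie 0.5 kcal/mol apart, inside the margin; if the 0.8 kcal/mol is left out, the gap comes to 0.3 kcal/mol, which is less: this step fares better without the rule.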